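`[BH3-:5][NH3+:3].FC(F)(F)c1cccc([N:9]=[CH2:2])c1>>[BH2:5][NH2:3].FC(F)(F)c1cccc([NH:9][CH3:2])c1`

`[BH3-:5][NH3+:3].N#CC[N:9]=[CH2:2]>>[BH2:5][NH2:3].N#CC[NH:9][CH3:2]`

One class holds both reactions shown: taken from left to right as drawn, either one is a transfer of two hydrogens from an amine borane to an imine.

Both reactions begin from the same amine borane, in which B5 is bonded to N3, B5 carries H5 and N3 carries H3. Its partner on the left-hand side is in each case an imine, with N9 double-bonded to the methylene carbon C2. The right-hand side holds two molecules: one contains B5 and N3, now without H5 and H3, and the other is an amine in which N9 carries the former H3 and C2 carries the former H5. The right-hand side has two bonds that the left-hand side lacks, as H3-N9 and H5-C2 form. Two bonds are gone, as H3-N3 and B5-H5 break. C2-N9 drops to a single bond. The one group that is changed is the group on N9. In the 3-(trifluoromethyl)phenyl member, N9 is joined to a carbon of a benzene ring, and a trifluoromethyl group stands on the meta carbon of that ring. In the cyanomethyl member, N9 is joined to a methylene carbon that bears a cyano group. On both sides of each reaction, this group stands directly on N9, an atom whose bonds change, while the trifluoromethyl and cyano ends lie further off.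

A difference of 1.0 kcal/mol or less is too close to call; above that, the lower reaction energy is the more negative or less positive one; the reaction energies compared are electronic ones, from the single level B3LYP-D3(BJ)/def2-SVP; the four numbers rest on the structures optimised in the gas phase; one definition serves both members: right-hand side less left-hand side, taken between the separate, relaxed molecules of the two sides.

In the gas phase the reaction energy of the 3-(trifluoromethyl)phenyl member is -36.9 kcal/mol and that of the cyanomethyl member -35.3 kcal/mol, so that the 3-(trifluoromethyl)phenyl member lies 1.6 kcal/mol lower.

The 3-(trifluoromethyl)phenyl member has a reaction energy of -26.8 kcal/mol in a conductor-like polarizable continuum model of acetonitrile, the cyanomethyl member one of -23.8 kcal/mol; the 3-(trifluoromethyl)phenyl member's reaction energy is the lower of the two, by 3.0 kcal/mol.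

The difference, the cyanomethyl member's reaction energy less the 3-(trifluoromethyl)phenyl member's, is itself a reaction energy: that of a formal exchange, the cyanomethyl member's reaction run forwards and the 3-(trifluoromethyl)phenyl member's run backwards.

Putting the conductor-like model of acetonitrile in place of the gas phase shifts the 3-(trifluoromethyl)phenyl member's reaction energy by +10.1 kcal/mol and the cyanomethyl member's by +11.5 kcal/mol; that takes the difference from +1.6 kcal/mol to +3.0 kcal/mol: a change of 1.4 kcal/mol.

The count for this class covers 151 pairs built from 125 reactions: a pair's difference changes by a median of 0.5 kcal/mol, against 10.8 kcal/mol for a reaction energy alone, both as sizes; in eight pairs out of ten the change is 1.1 kcal/mol or less; a lower member can be named in the gas phase in 95 pairs: in the conductor-like model of acetonitrile the same member is lower in 91, the other in none, and the call is too close in 4; this pair was itself counted.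

In the case of one more pair from this class, no correction is applied: the difference in the gas phase is taken over in the conductor-like model of acetonitrile, and eight times out of ten that misses by 1.1 kcal/mol or less; in 91 of the 95 ranked pairs the lower member stays the same; single reaction energies are shifted at least twice as much, 10.8 kcal/mol against 0.5 kcal/mol in the median; agreement between the two settings is counted; the accuracy of the continuum model is a separate matter.

For this pair the rule is off by 1.4 kcal/mol, a miss outside the 1.1 kcal/mol that covers eight pairs in ten; the 3-(trifluoromethyl)phenyl member stays the lower member, in the gas phase and in the conductor-like model of acetonitrile.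

How often such an estimate holds was counted on some computed cases of the class; for further cases it may hold less often.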